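Ethyl member: `CC[N+:2](=[CH2:9])[O-:1].C/[CH:5]=[N:3]/C>>CC[N:2]1[CH2:9][N:3](C)[C@@H:5](C)[O:1]1`

Cyclopropyl member: `C1CC1[N+:2](=[CH2:9])[O-:1].C/[CH:5]=[N:3]/C>>C[C@H:5]1[O:1][N:2](C2CC2)[CH2:9][N:3]1C`

The two reactions shown share their class: either one, taken from left to right as drawn, is a 1,3-dipolar cycloaddition of a nitrone to an imine.

One group changes: the ethyl member has an ethyl group on N2, and the cyclopropyl member has a cyclopropyl group there. The ethyl group is attached through its methylene carbon, the cyclopropyl ring through one of its three carbons. On both sides of each reaction, the group sits directly on N2, an atom whose bonds change.

The left-hand side of each reaction has two molecules. One is the nitrone, with N2 doubly bonded to C9 and singly bonded to O1, a positive formal charge on N2 and a negative one on O1. The other is the imine, with C5 doubly bonded to N3 and a methyl group on each of those two atoms.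

The right-hand side has one molecule, a five-membered ring running O1, N2, C9, N3, C5 and back to O1, with no formal charges. Its new bonds are C9-N3 and O1-C5. The double bonds of C9-N2 and N3-C5 are gone: each drops to a single bond.

Neither the level nor the medium changes: each number is a reaction energy at B3LYP-D3(BJ)/def2-SVP in the gas phase; for both members the reaction energy is taken between the separate, relaxed molecules of the two sides, right-hand side less left-hand side; lower means further towards the negative; at 1.0 kcal/mol or less apart, two reaction energies are too close to call; the structures of reactants and products were optimised once, at B3LYP-D3(BJ)/def2-SVP, and their harmonic frequencies come from that level too; each free energy is that of ideal gases at 1 atm and 298.15 K; where two molecules become one, the free motion of two is traded for vibration in one, and the entropy so lost puts the reaction energy in free energy above the electronic one.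

In electronic energy the reaction energy of the ethyl member is -22.8 kcal/mol and that of the cyclopropyl member -21.3 kcal/mol, so that the ethyl member lies 1.5 kcal/mol lower.

The ethyl member has a reaction energy of -5.3 kcal/mol in free energy, the cyclopropyl member one of -4.1 kcal/mol; the ethyl member's reaction energy is the lower of the two, by 1.2 kcal/mol.

The cyclopropyl member's reaction energy less the ethyl member's equals the energy of an exchange on paper, in which the cyclopropyl member's reaction runs forwards and the ethyl member's backwards.

The ethyl member's reaction energy shifts by +17.5 kcal/mol between electronic energy and free energy; the cyclopropyl member's shifts by +17.2 kcal/mol; the difference between the two changes by 0.3 kcal/mol, from +1.5 kcal/mol to +1.2 kcal/mol.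

Within the class (30 counted pairs from 44 reactions), a reaction energy shifts by 17.4 kcal/mol in the median, a difference by 0.3 kcal/mol (sizes only); eight in ten differences change by 0.9 kcal/mol at most; for the 23 pairs that can be ranked in electronic energy, the ranking in free energy is the same in 21, reversed in none and too close to call in 2; the pairs counted for the class include this pair.

For a pair of the class that was not counted, the difference in electronic energy is kept as the estimate in free energy, with 0.9 kcal/mol either way covering eight cases out of ten; the ranking is kept in 21 of 23 ranked pairs; a difference changes by 0.3 kcal/mol in the median, a reaction energy on its own shifts by 17.4 kcal/mol: at least twice as much; whether the harmonic treatment is right in itself, these counts do not say.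

The rule, applied to this pair, misses by 0.3 kcal/mol, within the 0.9 kcal/mol allowed; the ranking is the same both times: the ethyl member lies lower in electronic energy and in free energy.

How often such an estimate holds was counted on some computed cases of the class; for further cases it may hold less often.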